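`[Rh+2:1]<-1<-2<-3<-4([O:5]C(=[O:6])C)(<-[n:2]5c(c(-c6ccc(cc6)OC)nnc5SC)-c5ccc(c[cH:4]5)OC)<-[cH]5[cH]1[cH]2[cH-]3[cH]54`

Both sides of the step keep N2 of a triazine ring on the metal, and that ring carries a methylsulfanyl group and a pair of methoxyphenyl groups at every stage. The step itself is written `[Rh+2:1]<-1<-2<-3<-4([O:5]C(=[O:6])C)(<-[n:2]5c(c(-c6ccc(cc6)OC)nnc5SC)-c5ccc(c[cH:4]5)OC)<-[cH]5[cH]1[cH]2[cH-]3[cH]54>>[Rh+2:1]<-1<-2<-3<-45(<-[O:5]=C([OH:6])C)(<-[n:2]6c(-c7ccc(OC)c[c:4]57)c(nnc6SC)-c5ccc(OC)cc5)<-[cH]5[cH]4[cH]1[cH]3[cH-]25`. Arrows mark ligand atoms that lend electrons to the metal, and neighbouring carbons with arrows are held side-on as one unit. The origin of coordinates and energies is OrbMol v2, which is a neural network potential. Read this way, the drawing gives the metal its set of ligands: in the starting complex Rh1 holds cyclopentadienyl and acetate. The acetate holds the metal through O5, while O6 stands free on the same carbon. The methoxyphenyl group on the triazine carbon beside N2 contains C4, an aryl carbon that bears H4 and lies ortho to the link between the rings. The other methoxyphenyl group, on the neighbouring triazine carbon, stands apart from the atoms that move. In the drawing Rh1-C4 and H4-O6 form while C4-H4 breaks. The change drawn is a metalation of an aromatic carbon by rhodium, with the proton passed to a bound carboxylate. The new bond closes a chelate ring that runs from the metal through N2, the triazine carbon and the aryl ring to C4.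

The drawing leaves several matters open. What came before this start? Opening the carboxylate chelate comes before this step and is not in the barrier. How near does C4 sit to the metal before any bond is drawn? It is not drawn, but at the start C4 is in contact with Rh1. Rh1-C4 is 2.53 Å at the outset, 2.22 Å at the top and 2.02 Å at the finish. How far has the proton travelled along its way from C4 to O6? At the outset C4-H4 is 1.09 Å, at the top 1.28 Å. H4-O6 is 1.40 Å at the top and 0.98 Å at the finish. What line does H4 follow at the top? The angle C4-H4-O6 measures 163° at the top. What happens to the bond from the metal to O5? At the outset Rh1-O5 is 2.02 Å, at the top 2.06 Å, at the finish 2.14 Å. By then the acetate has become acetic acid, held on the metal through O5 and carrying the former H4 on O6. How does the metal hold its neighbours around C4? At the top the angle O5-Rh1-C4 comes to 101°. At the top the angle N2-Rh1-C4 is 77°, at the finish 78°.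

OrbMol v2 approximates ωB97M-V/def2-TZVPD; a small network trained at this level on similar steps corrected the electronic energies. The complex is a cation with one charge, computed without a counterion. The scale is gas-phase electronic energy, from the starting minimum. The path from the outset to the top crosses a 5.5 kcal/mol barrier. The barrier is that of a single starting conformer. The step ends 14.1 kcal/mol below its start. The electronic energies hold no zero-point energy, while a hydrogen moves in this step.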